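One bond has to be made in `c1ccc(c(CSc2n[c:8]c(N(C[CH:7]=[CH2:4])C(=O)c3ccc(OC)c(OC)c3)n2-c2ccc(F)cc2)c1F)F>>c1cc(c(c(F)c1)CSc1n(-c2ccc(cc2)F)c2[c:8](n1)[CH2:4][CH:7]CN2C(c1cc(c(cc1)OC)OC)=O)F`, C4-C8, and none has to be broken. The double bond C4-C7 of the allyl group drops to a single bond. Read left to right, the step is a six-membered ring closure by an aryl radical onto an allyl group.

Now the drawing. C8 is the radical carbon of the five-membered ring with two nitrogens, and it carries no hydrogen. One neighbour of C8 is a ring nitrogen; the other is the ring carbon that holds the amide nitrogen. That amide nitrogen carries the allyl group and a dimethoxybenzoyl group. C4 is the terminal methylene carbon of the allyl group, and C7 is the carbon next to it, drawn as the radical carbon in the product. The five-membered ring also carries a sulfur with its difluorobenzyl group and, on its other nitrogen, a fluorophenyl group, neither of them on C8. The new ring in the product has six members and shares an edge with the five-membered ring.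

How close do C4 and C8 come at the transition state, and how long is C4-C7 there? The allyl double bond shows C4-C7 measuring 1.32 Å at the path's start. The calculation returns C4-C8 of length 2.33 Å at the transition state and a C4-C7 distance of 1.35 Å at the saddle point. The finished ring shows a C4-C8 distance of 1.49 Å at the end of the path and a C4-C7 distance of 1.49 Å at the product end of the path.

How high is the climb, and where does the step finish? For the energies, here is the setting: gas-phase free energy (low modes treated after Grimme, at 298 K and 1 atm), with barriers measured from the path's first minimum. The origin of both energies and geometries is a neural network potential named OrbMol v2. The ring closure faces a 6.8 kcal/mol barrier. The step comes out with a -40.9 kcal/mol reaction energy between the path's two minima. The path began from one starting conformer. The potential was fitted to ωB97M-V with def2-TZVPD.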